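I start with `N1([C@H](C(=O)NCc2sccc2)[CH2:2][N:1]([C:3](=[O:4])C#C)[CH2:5]C1)c1ccc(c(Cl)c1)Cl`, molecule A. I walk in from the terminal alkyne. Its inner carbon is bonded to C3, which carries O4 and joins N1. N1 sits in a six-membered ring with a second nitrogen, and C2 and C5 flank it. The ring carbon next to C2 holds a thienylmethyl amide. The second nitrogen holds a dichlorophenyl group. The step, each time, is a turn about the bond from carbon to nitrogen of a tertiary amide. The side of O4 of molecule A is held by C5 in the starting form and by C2 in the final form. The origin of both energies and geometries is a neural network potential named OrbMol v2.

Next I take `c1cc[c:8]([C:6](=[O:9])[N:11]2[C@@H:10](c3ccc(cc3C[CH2:7]2)OC)/C=C/c2ccc(cc2)OC)cc1Br`, molecule B. I begin at the methoxy group on the far benzene ring and follow the alkene to C10. C10 is bonded to N11 and to a fused benzene ring, which bears another methoxy group. C7 flanks N11 on the other side, inside the same six-membered ring. C6 carries O9 and joins N11. C8 belongs to a bromophenyl ring. The side of O9 of molecule B is held by C10 in the starting form and by C7 in the final form. The group joined through C6-C8 of molecule B turns as well.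

Last comes `[C:15]([N:17]1[C@H:13](c2cc(C(Nc3sccn3)=O)c(s2)C)CC[CH2:14]1)(=[O:12])[CH2:16]CN`, molecule C. I set out from the thiazole ring and cross an amide to a thiophene with a methyl group. That thiophene holds C13, a member of a five-membered ring with N17. C14 is the other ring neighbour of N17. C15 carries O12 and joins N17. C16 leads through one further carbon to a primary amine. In the starting form C13 of molecule C stands on the side of O12, and in the final form C14 does. C15-C16 of molecule C turns as well on the way.

OrbMol v2 aims to copy ωB97M-V in def2-TZVPD. How do the barriers rank? Values are gas-phase electronic energy, counted from the starting form. I find a saddle point 19.1 kcal/mol above the start for molecule A and a 7.5 kcal/mol barrier for molecule B. I also get a climb of 13.8 kcal/mol to the saddle point for molecule C. One starting conformer of each molecule was followed. Now I follow the moving bond in each drawing. C3-N1 of molecule A moves from 1.36 Å through 1.43 Å at the top of the barrier to 1.36 Å. C6-N11 of molecule B reads 1.44 Å at the top of the barrier, against 1.38 Å in the starting form and 1.39 Å in the final form. C15-N17 of molecule C is 1.36 Å in the starting form, 1.45 Å at the top of the barrier and 1.37 Å in the final form. Then I compare the two ends of each path. The end of molecule A lies 1.6 kcal/mol above the start. End minus start of molecule B is 0.3 kcal/mol, too little to call one the lower. The end minus the start of molecule C is 0.5 kcal/mol, too little to call one the lower. One transition state was found for each molecule, and others may exist. I line the climbs up. The barriers rise in the order molecule B, molecule C, molecule A. I look back at the drawings, with their separate rings and separate groups on each carbonyl. These are different molecules, so a gap in barrier need not come from the axis alone.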